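Student: Which bonds have to be made and broken in `C[C:7](=[CH2:3])[CH-:6][N+:5]#[C:4]c1c(F)c(F)c(F)c(F)c1F>>C[C:7]1=[CH:6][N:5]=[C:4](c2c(F)c(F)c(F)c(F)c2F)[CH2:3]1`?

Tutor: The bond to be made is C4-C3. The step drawn here, read from left to right, is a 1,5-electrocyclisation of a C-vinyl nitrile ylide. No bond has to break in this step; beside the new bond, what changes is the order of bonds already in place. Take the molecule on the left to begin with. It is an open chain that starts at the methylene end, C3. C3 is double-bonded to C7, and C7 carries a methyl group and is joined by a single bond to C6. C6 carries one hydrogen and a formal negative charge. Its neighbour N5 carries a formal positive charge and is triple-bonded to C4, the other end of the chain. On C4 stands a pentafluorophenyl ring, a phenyl ring with a fluorine on each of its five free carbons. Now the molecule on the right. It is neutral, with no formal charge on any atom, and it contains a five-membered ring made of C3, C4, N5, C6 and C7. The new C4-C3 bond joins the two ends of the chain and closes that ring. C7-C3 drops to a single bond, and C6-C7 rises to a double bond. The triple bond from N5 to C4 stands on the right as a double bond. C3 is now a ring methylene, bonded to both C4 and C7, and C4 has three neighbours: N5, C3 and the fluorinated ring.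

The geometries come from B3LYP-D3(BJ)/def2-SVP and stay the same at both levels; a reaction energy is the difference between the reactant and the product, each at its lowest located minimum; the energies are electronic, in the gas phase. This step's reaction energy reads -45.0 kcal/mol at M06-2X/def2-TZVP and -48.2 kcal/mol at ωB97M-V/def2-TZVP; the shift is -3.2 kcal/mol. Over 145 counted steps of this class, the same change of level shifts the reaction energy by -3.9 kcal/mol in the median, by -4.3 kcal/mol to -3.1 kcal/mol in eight of ten; this step is among those counted and lies inside that span. Given a further step of the class, take 3.9 kcal/mol off the value at M06-2X/def2-TZVP, and the result estimates that step's reaction energy at ωB97M-V/def2-TZVP, usually to within 0.8 kcal/mol, that span's farthest reach from its median; what the margin covers is the shift's spread among the counted steps, not the error of either level. This step by the rule: -45.0 kcal/mol less 3.9 kcal/mol comes to -48.9 kcal/mol, against -48.2 kcal/mol at ωB97M-V/def2-TZVP; the difference, 0.7 kcal/mol, is inside the margin; without the median shift the two values lie 3.2 kcal/mol apart.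

How often such an estimate holds was counted on some computed cases of the class; for further cases it may hold less often.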